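A: The reaction as drawn is `N/C(Nc1cccc(C(=O)NNC(=O)N[C@@H]([CH2:1])c2ccccc2)c1)=N\[H].O=C(OC)[CH:9]=[CH2:5]>>O=C(NNC(=O)N[C@@H]([CH2:1][CH2:5][CH:9]C(OC)=O)c1ccccc1)c1cccc(c1)N/C(N)=N/[H]`. C1 is a methylene radical carbon, bonded to a carbon that carries a phenyl ring and a nitrogen. C5 is the terminal methylene of the methyl acrylate, and its neighbour C9 carries the ester group.

B: Which bonds change?

A: C1-C5 forms and C5-C9 drops to a single bond. The product has its unpaired electron on C9. In kind, the step is an attack of a carbon radical on an alkene that carries an acceptor group.

B: What would one expect from the structures alone?

A: The forecaster reasoned that C1 was a reactive and fairly nucleophilic primary radical. It expected attack at the terminal carbon of the acrylate to be polar-matched. It expected that match to keep the intrinsic electronic barrier down.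

B: Anything working the other way?

A: The forecaster argued that in the gas phase the ester carbonyl could bind to the guanidine, hydrazide and urea groups. It expected that binding to be partly lost when the alkene presented itself to C1. Frozen soft modes should add some free energy cost, and the forecaster concluded that the barrier would lie above the intrinsic value. The forecaster reasoned that an exothermic step should have an early transition state with a long forming bond.

B: So what does the optimised structure have?

A: The transition state has C1-C5 measuring 2.33 Å in the transition state. The guess of 2.31 Å for C1-C5 turned out 0.02 Å too short.

B: And the double bond C5-C9?

A: The three structures have a C5-C9 distance of 1.32 Å in the path's first minimum, C5-C9 at 1.35 Å in the transition state and C5-C9 at 1.48 Å at the path's end.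

B: How high is the climb?

A: The scale is gas-phase free energy (298 K and 1 atm, low modes after Grimme), from the complex of the two partners. Both geometries and energies come from OrbMol v2, a neural network potential. This step has a barrier of 6.9 kcal/mol. The blind guess of 9.0 kcal/mol for the barrier lay 2.1 kcal/mol too high. The start is one located arrangement of the partners, in one conformer, which need not be the lowest.

B: And where does the step finish?

A: The calculation assigns it a -22.6 kcal/mol reaction energy, from the first minimum to the last. The potential was trained to match ωB97M-V with def2-TZVPD. Not drawn is a hydrogen bond at the saddle point and at the end, from a hydrogen on nitrogen of the substrate to a carbonyl oxygen of the methyl acrylate.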